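Student: Which bonds change in this step, and what barrier does it have in two kinds of calculation?

Tutor: Let us begin with the drawing, `C[C:1]#[N+:2][O-:4].COC[C:5](C(=O)OC)=[CH2:7]>>COC[C@@:5]1(C(=O)OC)[O:4][N:2]=[C:1](C)[CH2:7]1`, and with the groups on its reacting atoms: a methyl group sits on C1 of the nitrile oxide, and C5 of the other partner carries a methyl ester group and a methoxymethyl group. The step drawn here, read from left to right, is a 1,3-dipolar cycloaddition of a nitrile oxide to an alkene.

Now take each molecule in turn. The nitrile oxide `C[C:1]#[N+:2][O-:4]` has a reacting chain of three heavy atoms: C1, N2 and O4. C1 is joined to N2 by a triple bond, N2 carries a formal positive charge, and O4, bonded to N2 by a single bond, carries a formal negative charge. The methyl group is the one substituent on this chain.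

The alkene `[CH2:7]=[C:5](COC)C(=O)OC` has its double bond between C5 and C7. C7 is a methylene end with two hydrogens. C5 bears no hydrogen: the carbonyl carbon of the ester group sits directly on it, and in the methoxymethyl group a methylene carbon stands between C5 and the ether oxygen.

Two bonds form in this step. C1-C7 joins the carbon end of the nitrile oxide to the methylene end of the alkene, and O4-C5 joins its oxygen to the substituted alkene carbon. C1-N2 drops to a double bond, and C7-C5 drops to a single bond. N2-O4 is drawn as a single bond on both sides of the arrow.

The product `COC[C@:5]1(C(=O)OC)[CH2:7][C:1](C)=[N:2][O:4]1` carries no formal charges and holds one new ring of five atoms. In that ring O4 and N2 are neighbours, C1 bears the methyl group, and C5 now bears O4, C7, the ester group and the methoxymethyl group, drawn with one configuration.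

Barriers from the separated molecules, in electronic energy, in the gas phase, on geometries optimised at B3LYP-D3(BJ)/def2-SVP. Between B3LYP-D3(BJ)/def2-SVP and ωB97M-V/def2-TZVP this step's barrier moves by +4.7 kcal/mol: from 6.2 kcal/mol to 10.9 kcal/mol. The 1,453 steps of its class computed alike show +4.9 kcal/mol in the median for that change, eight of ten between +3.8 kcal/mol and +5.7 kcal/mol: this step lies inside that span. A next step of this class computed alike: its barrier at B3LYP-D3(BJ)/def2-SVP plus the class's median, give or take 1.1 kcal/mol, is what to expect at ωB97M-V/def2-TZVP: it held in eight of ten or more of these steps. Tried on this step: 11.1 kcal/mol expected, 10.9 kcal/mol found at ωB97M-V/def2-TZVP: off by 0.2 kcal/mol, inside the allowance.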